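In `O=[C:9]1[CH2:3]/[C:6](=C\c2ncco2)[O:5]1>>O=[C:9]=[CH2:3].C(c1ncco1)=[C:6]=[O:5]`, C9 bears a carbonyl oxygen, C3 is a methylene carbon with two hydrogens, and C6 bears an exocyclic double bond to a methine carbon that carries an oxazole ring. The step drawn here, read from left to right, is a [2+2] cycloreversion of a 4-alkylidene beta-lactone to two ketenes.

The reactant holds a ring of four atoms, C9, C3, C6 and O5, joined in that sequence, with O5 bonded back to C9. O5 is the one heteroatom of this ring. C9 is bonded to C3, to O5 and to its carbonyl oxygen, so the ring contains an ester linkage. C6 is bonded to C3, to O5 and to the methine carbon. The methine carbon bears one hydrogen and the oxazole ring. That ring has five atoms, among them one nitrogen and one oxygen, and it is attached through the carbon that lies between those two heteroatoms. C3 carries no substituent beyond its two hydrogens.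

Two bonds of the four-membered ring break, C3-C6 and C9-O5, and these two lie opposite each other in the ring. The other two ring bonds stay: C3-C9 rises to a double bond, and O5-C6 rises to a double bond. The ring is gone, and two separate molecules stand on the right. In `[CH2:3]=[C:9]=O`, C9 now bears two double bonds, one to C3 and one to its carbonyl oxygen. In `[O:5]=[C:6]=Cc1ncco1`, C6 now bears two double bonds, one to O5 and one to the methine carbon. No bond of the oxazole ring changes between the two sides.

Electronic energies in the gas phase, barriers from the reactant at its lowest located minimum; both levels on geometries from B3LYP-D3(BJ)/def2-SVP. 39.7 kcal/mol at B3LYP/def2-SVP, 38.4 kcal/mol at B3LYP-D3(BJ)/def2-SVP: this step's barrier moves by -1.3 kcal/mol between the two. Among the 42 steps of its class computed alike the median move is -1.3 kcal/mol; between -1.9 kcal/mol and -1.0 kcal/mol lie eight of ten: this step lies inside that span. What to allow for on a next step of this class computed alike: 0.6 kcal/mol around the barrier at B3LYP/def2-SVP with the class's median added, as in eight of ten or more of these steps. On this step itself 39.7 kcal/mol with the median added gives 38.4 kcal/mol, 0.0 kcal/mol from the 38.4 kcal/mol at B3LYP-D3(BJ)/def2-SVP: within that allowance; taken as it is, the barrier at B3LYP/def2-SVP misses that at B3LYP-D3(BJ)/def2-SVP by 1.3 kcal/mol; this step is itself among the 42 steps counted.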